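Which bonds have to be made and broken in `FC(F)(F)O/[CH:6]=[CH:1]/[O:4][CH2:2][CH:5]=[CH2:3]>>FC(F)(F)O[C@H:6]([CH2:3][CH:5]=[CH2:2])[CH:1]=[O:4]`? C6-C3 forms and O4-C2 breaks. That makes one new carbon-carbon bond and one lost carbon-oxygen bond.

Where do these atoms sit in the reactant? O4 is the ether oxygen that links two carbon fragments. It holds C1, which is double-bonded to C6, and C6 carries the trifluoromethoxy group. O4 also holds C2, the methylene of an allyl group whose double bond joins C5 to the terminal C3. Read along the chain, the atoms run C6, C1, O4, C2, C5, C3, and the new bond joins the two ends of that chain.

What happens to the remaining bonds of the chain? C1-O4 rises to a double bond. C6-C1 drops to a single bond. C2-C5 rises to a double bond. C5-C3 drops to a single bond. The two carbon-carbon double bonds of the reactant give way to one carbon-oxygen double bond and one carbon-carbon double bond in a new position.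

What does the product look like? C1 is now an aldehyde carbon, with O4 as its carbonyl oxygen. C6 holds four different groups: hydrogen, the trifluoromethoxy group, the aldehyde group and the allyl group. The allyl group is now attached through C3, and C2 is its terminal methylene, so the fragment has been turned end for end. The trifluoromethoxy group stays on C6, and none of its bonds change. Nothing leaves, and reactant and product are isomers.

What shape do the reacting atoms take on the way? At the saddle point they form a ring of six atoms, and the ring is a boat.

Each number in a solvent rests on single points at the gas-phase geometries, in electronic energy at B3LYP-D3(BJ)/def2-SVP, and is set against the gas phase; the barrier is counted from the minimum at the reactant end of the path; up to 0.5 kcal/mol counts as about the same.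

In the calculation, this rearrangement has a barrier of 30.0 kcal/mol in the gas phase.

The conductor-like model lowers the barrier by 0.9 kcal/mol in acetonitrile and lowers it by 0.5 kcal/mol in toluene: the second counts as about the same as in the gas phase.

SMD lowers the barrier by 0.9 kcal/mol in acetonitrile and lowers it by 0.6 kcal/mol in toluene.

For each solvent the two continuum models, the conductor-like one and SMD, give barriers within 0.5 kcal/mol of each other.

By charge is meant the IAO charge.

The labelled atoms are, as drawn, C6, C1, O4, C2, C5 and C3, the six atoms of the chain, where C6-C3 forms, O4-C2 breaks, C1-O4 and C2-C5 rise to double bonds, and C6-C1 and C5-C3 drop to single bonds.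

Signs aside, the labelled atoms bear 0.15 e more charge at the transition state than at the reactant end of the path.

Take 100 steps computed alike whose labelled atoms bear over 0.10 e more charge, signs aside, at the transition state: acetonitrile in the conductor-like model lowers the barrier in 64 of them, leaves it about the same in 21 and raises it in 15; this step is among the 64 with the lower barrier; in SMD acetonitrile lowers this step's barrier.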